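In `Fc1c(F)c(F)c(/[C:1]([CH3:7])=[CH:2]/[CH:9]=[O:8])c(F)c1F>>Fc1c(F)c(F)c([C:1](=[CH2:7])/[CH:2]=[CH:9]\[OH:8])c(F)c1F`, the atoms that react form one chain. C1 carries the methyl carbon C7 and a benzene ring with five fluorine atoms on it. C2 links C1 to the aldehyde carbon C9, and C9 holds O8. H7 stands on C7 in the structure on the left and on O8 in the structure on the right. So H7-C7 breaks and H7-O8 forms. C7-C1 rises to a double bond and C2-C9 rises to a double bond, while C1-C2 drops to a single bond and C9-O8 drops to a single bond.

The step drawn here, read from left to right, is a [1,5] sigmatropic shift of hydrogen from a methyl group, cis to the carbonyl group, to the oxygen of an enone or enal, giving a dienol.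

How high is the barrier of this step? Which number stands for it once one kind of energy replaces another? Where does it stand on the same geometries at other levels, and where in a continuum of solvent?

The first question needs a convention. Unless something else is named, an energy here is an electronic energy at ωB97M-V/def2-TZVP on geometries from B3LYP-D3(BJ)/def2-SVP in the gas phase and a barrier is counted from the reactant at its lowest located minimum. For the saddle point between the two structures, the calculation arrives at a barrier of 29.8 kcal/mol above the reactant at its lowest located minimum, in electronic energy at ωB97M-V/def2-TZVP//B3LYP-D3(BJ)/def2-SVP in the gas phase.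

Zero-point energy is the energy of vibration that a molecule retains even in its lowest vibrational state. With that term included, the step carries a barrier of 27.4 kcal/mol above the reactant at its lowest located minimum, in electronic energy with zero-point energy at ωB97M-V/def2-TZVP//B3LYP-D3(BJ)/def2-SVP in the gas phase. On the level of the optimisation itself, the barrier, counted from the reactant at its lowest located minimum, falls by 2.4 kcal/mol when electronic energy with zero-point energy takes the place of electronic energy at B3LYP-D3(BJ)/def2-SVP in the gas phase. Enthalpy comes next, with a barrier of 26.6 kcal/mol above the reactant at its lowest located minimum, in enthalpy at ωB97M-V/def2-TZVP//B3LYP-D3(BJ)/def2-SVP in the gas phase; on the optimisation's level, the barrier, counted from the reactant at its lowest located minimum, falls by 3.2 kcal/mol when enthalpy takes the place of electronic energy at B3LYP-D3(BJ)/def2-SVP in the gas phase. The step to free energy yields a barrier of 28.5 kcal/mol above the reactant at its lowest located minimum, in free energy (harmonic, 1 atm) at ωB97M-V/def2-TZVP//B3LYP-D3(BJ)/def2-SVP in the gas phase. With the low modes handled apart, the figure is a barrier of 28.3 kcal/mol above the reactant at its lowest located minimum, in free energy (low modes after Grimme, 1 atm) at ωB97M-V/def2-TZVP//B3LYP-D3(BJ)/def2-SVP in the gas phase. The standard state is the remaining variable: the harmonic treatment gives a barrier of 28.5 kcal/mol above the reactant at its lowest located minimum, in free energy (harmonic, 1 M) at ωB97M-V/def2-TZVP//B3LYP-D3(BJ)/def2-SVP in the gas phase, and the low-mode treatment gives a barrier of 28.3 kcal/mol above the reactant at its lowest located minimum, in free energy (low modes after Grimme, 1 M) at ωB97M-V/def2-TZVP//B3LYP-D3(BJ)/def2-SVP in the gas phase.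

What becomes of the barrier when the geometries stay and the electronic method is replaced? On the geometries optimised at B3LYP-D3(BJ)/def2-SVP, the saddle point's and those of the minima on both sides, the barrier in electronic energy above the reactant at its lowest located minimum in the gas phase comes to 27.0 kcal/mol at B3LYP-D3(BJ)/def2-SVP, 28.0 kcal/mol at B3LYP-D3(BJ)/def2-TZVP, 29.8 kcal/mol at M06-2X/6-311+G(d,p), 29.4 kcal/mol at M06-2X/def2-TZVP and 29.8 kcal/mol at ωB97M-V/def2-TZVP. Set against the level of the optimisation, in electronic energy in the gas phase, the change from B3LYP-D3(BJ)/def2-SVP to M06-2X/6-311+G(d,p)//B3LYP-D3(BJ)/def2-SVP raises the barrier, counted from the reactant at its lowest located minimum, by 2.8 kcal/mol. With another basis set for the same functional, in electronic energy in the gas phase, the change from B3LYP-D3(BJ)/def2-SVP to M06-2X/def2-TZVP//B3LYP-D3(BJ)/def2-SVP raises the barrier, counted from the reactant at its lowest located minimum, by 2.4 kcal/mol.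

Solvent enters through continuum models, and these answer the remaining question. In the first, going from the gas phase to a conductor-like polarizable continuum model of acetonitrile at B3LYP-D3(BJ)/def2-SVP, in electronic energy, moves the barrier, counted from the reactant at its lowest located minimum, by 0.8 kcal/mol: the two values count as about the same. With the second model of that solvent, going from the gas phase to the SMD (solvation model based on density) continuum model of acetonitrile at B3LYP-D3(BJ)/def2-SVP, in electronic energy, moves the barrier, counted from the reactant at its lowest located minimum, by 0.7 kcal/mol: the two values count as about the same. The other solvent is treated in the same two ways. In the first way, going from the gas phase to a conductor-like polarizable continuum model of toluene at B3LYP-D3(BJ)/def2-SVP, in electronic energy, moves the barrier, counted from the reactant at its lowest located minimum, by 0.4 kcal/mol: the two values count as about the same. In the second, going from the gas phase to the SMD (solvation model based on density) continuum model of toluene at B3LYP-D3(BJ)/def2-SVP, in electronic energy, moves the barrier, counted from the reactant at its lowest located minimum, by 0.4 kcal/mol: the two values count as about the same.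

Where does the step lead? The step ends with an 8.3 kcal/mol reaction energy between the minima at the two ends of the path, in electronic energy at ωB97M-V/def2-TZVP//B3LYP-D3(BJ)/def2-SVP in the gas phase. The calculation also gives a 9.9 kcal/mol reaction energy between the minima at the two ends of the path, in electronic energy at B3LYP-D3(BJ)/def2-SVP in the gas phase.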